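Two groups stand out in the drawing, a methoxy group and a cyano group, each on a carbon of a reacting double bond: `CO[C:4]([O:3][CH2:8][C:7](C#N)=[CH2:1])=[CH2:2]>>CO[C:4](=[O:3])[CH2:2][CH2:1][C:7](C#N)=[CH2:8]`. As drawn, from left to right, this step is a Claisen-type [3,3]-sigmatropic rearrangement of an allyl vinyl or allyl aryl ether, sulfide or amine. In the reactant, `[CH2:1]=[C:7](C#N)[CH2:8][O:3][C:4](=[CH2:2])OC`, C4 bears the methoxy group and O3, and a double bond joins it to the methylene end C2, which carries nothing but hydrogens. O3 links C4 to C8, a methylene carbon. C8 is bonded to C7, which bears the cyano group and is joined by a double bond to the other methylene end, C1. So the chain of reacting atoms runs C2, C4, O3, C8, C7, C1, and its two ends, C2 and C1, are both unsubstituted carbons. The methoxy group stays on C4 and the cyano group stays on C7; neither takes part in the bond changes. One bond forms and one breaks: C2-C1 forms and O3-C8 breaks. Two bonds gain order: C4-O3 rises to a double bond, and C8-C7 rises to a double bond. Two lose it: C2-C4 drops to a single bond, and C7-C1 drops to a single bond. At the saddle point the six reacting atoms form a ring with a boat shape. In the product, `[CH2:8]=[C:7](C#N)[CH2:1][CH2:2][C:4](=[O:3])OC`, C4 is the carbon of a methyl ester, C2 and C1 are methylene carbons of a new chain linking that ester to C7, and C7 carries the cyano group and the methylene end C8. Both barriers are electronic energies in the gas phase, counted from the reactant at its lowest located minimum, on geometries from B3LYP-D3(BJ)/def2-SVP. The barrier of this step: 23.8 kcal/mol at M06-2X/def2-TZVP; 22.9 kcal/mol at ωB97M-V/def2-TZVP; the move, -0.9 kcal/mol. Over 2,091 steps of the class, computed alike, that change has a median of -1.1 kcal/mol; its middle eight tenths run from -1.6 kcal/mol to -0.2 kcal/mol: this step lies inside that span. Add the class's median to a barrier at M06-2X/def2-TZVP: in eight of ten or more of these steps the sum lay within 0.9 kcal/mol of the barrier at ωB97M-V/def2-TZVP; on a next step of the class allow for as much. This step's own sum, 22.7 kcal/mol, misses its barrier at ωB97M-V/def2-TZVP by 0.2 kcal/mol: within the allowance.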